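In `[CH2:4]=[CH:6][CH:8]=[CH2:2].C1CC1[C:7](C1CC1)=[S:1]>>C1CC1[C:7]1(C2CC2)[CH2:4][CH:6]=[CH:8][CH2:2][S:1]1`, C4-C7 and C2-S1 have to be made. Nothing is broken outright. On the diene side, C4-C6 and C8-C2 drop to single bonds and C6-C8 rises to a double bond. On the other partner, C7-S1 drops to a single bond. So the four carbons of the diene, C7 and S1 close a six-membered ring, with C4 tied to C7 and C2 tied to S1, and the two cyclopropyl groups stay on C7.

The step drawn here, read from left to right, is a hetero-Diels-Alder reaction of a diene with a thiocarbonyl compound.

I want two numbers from this step: how high the climb is from the separated molecules, and how much energy separates the starting materials from the closed ring. The saddle point and the minima on both sides were optimised at B3LYP-D3(BJ)/def2-SVP, in the gas phase; every further level here is a single point on those geometries. How high is the climb at the level of the optimisation? How far do the two numbers differ when the basis set is changed, and when the functional is changed?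

Unless something else is named, an energy here is an electronic energy at B3LYP-D3(BJ)/def2-SVP in the gas phase and a barrier is counted from the separated molecules. The climb to the saddle point comes out as a barrier of 10.6 kcal/mol at B3LYP-D3(BJ)/def2-SVP in the gas phase, in electronic energy, above the separated molecules. The whole step, from starting materials to ring, comes with a reaction energy of -27.6 kcal/mol at B3LYP-D3(BJ)/def2-SVP in the gas phase, in electronic energy, between the separate, relaxed molecules of the two sides. That pair is the reference for everything that comes next.

What happens when only the basis set is changed? For the climb, a single point on the geometries already in hand gives a barrier of 14.5 kcal/mol at B3LYP-D3(BJ)/def2-TZVP//B3LYP-D3(BJ)/def2-SVP in the gas phase, in electronic energy, above the separated molecules. The step as a whole comes with a reaction energy of -22.0 kcal/mol at B3LYP-D3(BJ)/def2-TZVP//B3LYP-D3(BJ)/def2-SVP in the gas phase, in electronic energy, between the separate, relaxed molecules of the two sides. Set against B3LYP-D3(BJ)/def2-SVP, B3LYP-D3(BJ)/def2-TZVP//B3LYP-D3(BJ)/def2-SVP raises the barrier, counted from the separated molecules, by 3.9 kcal/mol; both barriers are in electronic energy in the gas phase.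

Now the basis set stays and the functional is changed. The climb to the ring-forming saddle point comes to a barrier of 12.0 kcal/mol at PBE0-D3(BJ)/def2-TZVP//B3LYP-D3(BJ)/def2-SVP in the gas phase, in electronic energy, above the separated molecules. For the step from end to end, the calculation has a reaction energy of -32.8 kcal/mol at PBE0-D3(BJ)/def2-TZVP//B3LYP-D3(BJ)/def2-SVP in the gas phase, in electronic energy, between the separate, relaxed molecules of the two sides. Set against B3LYP-D3(BJ)/def2-SVP, PBE0-D3(BJ)/def2-TZVP//B3LYP-D3(BJ)/def2-SVP raises the barrier, counted from the separated molecules, by 1.4 kcal/mol; both barriers are in electronic energy in the gas phase.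

A third functional on that basis set comes next. Its single point has a barrier of 16.1 kcal/mol at M06-2X/def2-TZVP//B3LYP-D3(BJ)/def2-SVP in the gas phase, in electronic energy, above the separated molecules. The closed ring comes with a reaction energy of -29.2 kcal/mol at M06-2X/def2-TZVP//B3LYP-D3(BJ)/def2-SVP in the gas phase, in electronic energy, between the separate, relaxed molecules of the two sides. Set against B3LYP-D3(BJ)/def2-SVP, M06-2X/def2-TZVP//B3LYP-D3(BJ)/def2-SVP raises the barrier, counted from the separated molecules, by 5.5 kcal/mol; both barriers are in electronic energy in the gas phase.

What does a change of basis set do with that functional? The level M06-2X/6-311+G(d,p) answers for this one saddle point, with a barrier of 14.5 kcal/mol at M06-2X/6-311+G(d,p)//B3LYP-D3(BJ)/def2-SVP in the gas phase, in electronic energy, above the separated molecules. For the ring, the same single points give a reaction energy of -30.5 kcal/mol at M06-2X/6-311+G(d,p)//B3LYP-D3(BJ)/def2-SVP in the gas phase, in electronic energy, between the separate, relaxed molecules of the two sides. Set against B3LYP-D3(BJ)/def2-SVP, M06-2X/6-311+G(d,p)//B3LYP-D3(BJ)/def2-SVP raises the barrier, counted from the separated molecules, by 3.9 kcal/mol; both barriers are in electronic energy in the gas phase.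

One level remains, on that basis set. Here the climb appears as a barrier of 17.2 kcal/mol at ωB97X-D/6-311+G(d,p)//B3LYP-D3(BJ)/def2-SVP in the gas phase, in electronic energy, above the separated molecules. The step as a whole carries a reaction energy of -30.8 kcal/mol at ωB97X-D/6-311+G(d,p)//B3LYP-D3(BJ)/def2-SVP in the gas phase, in electronic energy, between the separate, relaxed molecules of the two sides. Set against B3LYP-D3(BJ)/def2-SVP, ωB97X-D/6-311+G(d,p)//B3LYP-D3(BJ)/def2-SVP raises the barrier, counted from the separated molecules, by 6.6 kcal/mol; both barriers are in electronic energy in the gas phase.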